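Let us begin with what the forecaster could see, and what it could not. It had the two drawn reactants, the drawn product, the list of bonds that change, and the method. It had no number from the calculation. On the board we write `[H]/N=C(/C)N(C)[C:2](O)=[O:8].[H][H]>>[H]/N=C(/C)N(C)[CH:2](O)[OH:8]`. To fix the names, partner A is `[H][H]`, which bears Ha and Hb, and partner B is `[H]/N=C(/C)N(C)[C:2](=[O:8])O`, which bears C2 and O8. Reading the drawing: C2 carries a hydroxyl group, the doubly bonded O8, and a nitrogen that bears a methyl group and is joined to the carbon of an imine unit. In the step, C2-Ha forms, O8-Hb forms, and Hb-Ha breaks. C2, O8, Hb and Ha close a ring of four atoms at the transition state.

Now the forecast, told briefly. The forecaster reasoned that a four-centre addition of this kind is disfavoured by orbital symmetry and by the bending of the bonds into a near-square ring, so it expected a very high barrier. It thought that the hydroxyl group and the nitrogen on C2 feed electron density into the carbonyl group, and that this should make C2 a poorer target for the incoming hydrogen. The barrier should therefore lie somewhat above that of a plain aldehyde, in the forecaster's view. For the geometry, the forecaster pictured a hydride-like transfer to carbon trailing a proton-like transfer to oxygen, so the bond between the two hydrogens should be stretched yet still present at the saddle point. The new bond from oxygen to hydrogen should be only partly made there. The forecaster assumed a step close to thermoneutral, and it reasoned that the transition state should then sit midway between the two ends.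

We turn to the computed geometry, bond by bond. We start with the bond that breaks, and the path begins with Hb-Ha at 0.76 Å at the reactant end of the path. The optimised saddle point has Hb-Ha at 1.34 Å at the transition state. On this distance, the forecast of 1.05 Å for Hb-Ha is 0.29 Å shorter than the calculated value. Next comes the bond to oxygen, for which the saddle point shows O8-Hb at 1.07 Å, while the path closes with O8-Hb at 0.97 Å at the product end of the path. The blind forecast of 1.30 Å for O8-Hb at the transition state is 0.23 Å longer than the calculated value. The remaining new bond is the one to carbon, and there we find C2-Ha at 1.99 Å. The saddle point carries a single imaginary frequency of 1527i cm-1.

How high is the climb? Before any energy goes on the board we set the convention: the level is ωB97M-V/def2-TZVP//B3LYP-D3(BJ)/def2-SVP in the gas phase and the energies are given in electronic energy, unless something else is named; a barrier is counted from the separated molecules. With the energy taken at the level of the geometry itself, the step has a barrier of 67.8 kcal/mol in electronic energy above the separated molecules at B3LYP-D3(BJ)/def2-SVP in the gas phase. Where is that energy spent? In the split between the partners, the electronic distortion energy of partner A at B3LYP-D3(BJ)/def2-SVP in the gas phase, 52.0 kcal/mol, is larger than that of partner B, 20.9 kcal/mol. Against these costs stands an electronic interaction energy of -5.0 kcal/mol between the two distorted partners at the transition state at B3LYP-D3(BJ)/def2-SVP in the gas phase. The refined energy yields a barrier of 68.9 kcal/mol in electronic energy above the separated molecules at ωB97M-V/def2-TZVP//B3LYP-D3(BJ)/def2-SVP in the gas phase. For the height, then, the blind forecast of 78.0 kcal/mol for the barrier in electronic energy above the separated molecules at ωB97M-V/def2-TZVP//B3LYP-D3(BJ)/def2-SVP in the gas phase lies 9.1 kcal/mol over the calculated value.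

The remaining question is where on the path the saddle point sits, and for that we need bond orders. A word on definitions: charges are IAO charges and bond orders are Wiberg bond orders in the IAO basis, at B3LYP-D3(BJ)/def2-SVP. Taking the bonds one at a time, Hb-Ha stands at 75% of its change in bond order at the transition state, and O8-Hb stands at 63% of its change in bond order. For the bond to carbon, C2-Ha stands at 19% of its change in bond order. Pooling the three, on average the three forming and breaking bonds stand at 52% of their change in bond order. As to the position, the blind forecast that the transition state would be central holds: the transition state is central.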